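Which bonds have to be made and broken in `CN1[CH2:8][C:4]([Si](C)(C)C)=[C:6](C)[CH2:7]1>>Cn1[cH:8][c:4]([Si](C)(C)C)[c:6](C)[cH:7]1.[H][H]`, and between which atoms?

H8-H7 has to be made, a new bond between two hydrogens that come from two different ring carbons, H8 from C8 and H7 from C7. H8-C8 and C7-H7 have to be broken. The step drawn here, read from left to right, is a loss of dihydrogen from a five-membered ring (a 1,4-elimination across the ring).

The reactant, `C[C:6]1=[C:4]([Si](C)(C)C)[CH2:8]N(C)[CH2:7]1`, is a dihydropyrrole: a five-membered ring of four carbons and one nitrogen, with a methyl group on the nitrogen. C8 and C7 are its two methylene carbons, each with two hydrogens, and each gives up one of them. The ring double bond is C4-C6, and neither C4 nor C6 carries a hydrogen. A trimethylsilyl group stands on C4 and a methyl group on C6.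

The product side holds two molecules. One is dihydrogen, `[H][H]`, which H8 and H7 make up. The other is `C[c:6]1[cH:7]n(C)[cH:8][c:4]1[Si](C)(C)C`, a pyrrole in which C8 and C7 each carry one hydrogen. In the ring of the pyrrole, written with localised bonds, C8-C4 rises to a double bond, C6-C7 rises to a double bond, and C4-C6 drops to a single bond.

The geometries, the harmonic frequencies and the energies all come from one level, B3LYP-D3(BJ)/def2-SVP in the gas phase; the two reaction energies told here are taken between the separate, relaxed molecules of the two sides, as the product side's energy less the reactant side's; the class is one in which one molecule becomes two; each species counts as an ideal gas at 1 atm, 298.15 K. This step's reaction energy: 3.9 kcal/mol in electronic energy, -11.2 kcal/mol in free energy; the correction is -15.1 kcal/mol. By itself the entropy term is -9.5 kcal/mol: each of the two products has translation and rotation of its own, where the one reactant had a single share; zero-point energy and thermal enthalpy make up the other -5.6 kcal/mol of the correction. Over 8,144 computed steps of every class in which one molecule becomes two (up to 24 non-hydrogen atoms), the corrections have their median at -15.1 kcal/mol; -17.1 kcal/mol to -13.3 kcal/mol holds four in five; for a step whose class is not counted, that gives: electronic reaction energy less 15.1 kcal/mol, margin 2.0 kcal/mol. That margin comes from the steps counted, most of which lose a small molecule, and does not hold for every class: many steps that split a molecule take off about 18 kcal/mol. Counting this class alone, 210 steps give a median correction of -14.7 kcal/mol, four in five between -15.8 kcal/mol and -14.0 kcal/mol; this step lies inside that range. To estimate the reaction energy in free energy of a further step of this class, take 14.7 kcal/mol off its electronic reaction energy and allow 1.1 kcal/mol (how far that range reaches from its median); what the margin covers is the correction's spread, not the error of a reaction energy. For this step the coarser estimate, -11.2 kcal/mol, meets the computed value to the tenth. The class's rule yields 3.9 kcal/mol less 14.7 kcal/mol, that is -10.8 kcal/mol, and leaves 0.4 kcal/mol to the computed -11.2 kcal/mol: inside the class's margin of 1.1 kcal/mol; on this step the rule by the count of molecules is the closer of the two.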